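You begin with the bonds, and here is the step that makes and breaks them: `[RhH2+:7]<-1<-2(<-[CH2:6]=[CH:4]1C[C@@H](c1ccc(cc1)OCCCN1CCCCC1)[OH:1])(<-[OH:5]C)<-[P:2](C)(CC[P:3]2(C)C)C>>[RhH+:7]<-1(<-[OH:5]C)([C@@H:4]([CH3:6])C[C@H]([OH:1])c2ccc(OCCCN3CCCCC3)cc2)<-[P:2](CC[P:3]1(C)C)(C)C` C6-H7 forms while Rh7-H7 and Rh7-C6 turn into an agostic contact. The change drawn is an insertion of an alkene into one rhodium-hydrogen bond of a cationic dihydride. In the starting complex Rh7 holds bis(dimethylphosphino)ethane and methanol. Energies and geometries were produced by a neural network potential named OrbMol v2.

Now read the drawing with me. Rh7 holds H7, one other hydrogen, and the alkene side-on through C4 and C6. From C4 a methylene group leads to the carbon bearing hydroxyl O1 and an aromatic ring, and that ring carries an ether chain ending in a saturated nitrogen ring. Which atoms move? H7 travels from Rh7 to C6, which becomes a methyl group, while C4 stays on the metal through a full Rh7-C4 bond. The other hydrogen, the phosphorus ligand and the long chain come along as spectators.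

What does the drawing leave open? How does the alkene lie before the step? The alkene starts lined up with the bond from Rh7 to H7, so no turn is in the barrier. What happens to H7 and C6 once the transfer is over? At the end H7 and C6 are held by Rh7 in an agostic contact, which the drawing does not show. How many ligand arrangements enter the calculation? One arrangement of the ligands was computed. And the charge? The complex bears a single positive charge, and the counterion was left out.

Let us follow the shape across the three points, beginning with the atoms that react. At the transition state Rh7-H7 reads 1.62 Å; it is 1.57 Å at the start and 1.82 Å at the end. At the start Rh7-C6 is 2.28 Å, at the transition state 2.24 Å, at the end 2.30 Å. C6-H7 is 1.19 Å at the end. The saddle-point length of C6-H7 is left out, as the method fixes it less well. Turn to the alkene carbons. At the start C4-C6 is 1.37 Å, at the saddle point 1.42 Å, at the end 1.49 Å. Rh7-C4 goes from 2.17 Å at the saddle to 2.08 Å at the end. What do the phosphorus atoms do? Rh7-P2 passes from 2.38 Å at the start to 2.34 Å at the saddle and to 2.25 Å at the end. At the saddle point Rh7-P3 reads 2.30 Å; it is 2.25 Å at the start and 2.35 Å at the end. Does the methanol keep its contact with the hydroxyl group? The distance H5···O1 stays at 1.7 Å throughout.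

Now for the energies. OrbMol v2 imitates ωB97M-V/def2-TZVPD; a small network taught at that level on like steps corrected the electronic energies. Electronic energies contain no zero-point energy, and a hydrogen moves in this step. Counting starts at the first minimum, with gas-phase electronic energy. The insertion costs an activation barrier of 3.7 kcal/mol. The path was traced from a single initial conformer. The second minimum sits 1.2 kcal/mol below the first. The product faces a barrier of 4.9 kcal/mol for the way back.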